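Where, on the way from two open molecules to one ring, does the saddle point of this step lie?

The step as drawn is `[CH:4]#[N+:3][S-:2].C/[N:9]=[CH:7]/CC(F)F>>C[N:9]1[CH:4]=[N:3][S:2][C@H:7]1CC(F)F`.

As drawn, from left to right, this step is a 1,3-dipolar cycloaddition of a nitrile sulfide to an imine.

Partner A is `[CH:4]#[N+:3][S-:2]`, which bears S2, N3 and C4, and partner B is `C/[N:9]=[CH:7]/CC(F)F`, which bears C7 and N9. In partner A, C4 bears a hydrogen and is triply bonded to N3, and N3 carries S2. The formal charges are plus on N3 and minus on S2. In partner B, C7 is doubly bonded to N9. N9 carries a methyl group, and C7 carries a hydrogen and a methylene group leading to a carbon with two fluorines.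

Which bonds have to change? C4-N9 forms and S2-C7 forms, so a ring closes. N9-C7 drops to a single bond, and C4-N3 is drawn triple on the left and double on the right. The product is a five-membered ring.

Does the path run through one stretch or several? Here, along the path the bonds change in one stage.

How long are the new bonds at the saddle point? The optimised structure, with a single imaginary frequency of 276i cm-1, has C4-N9 at 2.11 Å and S2-C7 at 2.92 Å at the transition state. They end as a C4-N9 distance of 1.39 Å at the product end of the path and an S2-C7 distance of 1.87 Å.

How far has each bond come? Here, charges are IAO charges and bond orders are Wiberg bond orders in the IAO basis, at B3LYP-D3(BJ)/def2-SVP. In these terms, the bond order of S2-C7 at the transition state, 0.17, is smaller than that of C4-N9, 0.28. The two drawn multiple bonds show C4-N3 with a bond order of 2.28 at the transition state and N9-C7 with a bond order of 1.75. C4-N9 stands at 24% of its change in bond order, and S2-C7 stands at 17% of its change in bond order. On average the two forming bonds stand at 20% of their change in bond order, with a synchronicity of 0.82 at the transition state. That settles the opening question: the saddle point is early.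

Which partner gives electrons? Partner B has given up 0.06 e of charge at the transition state, and partner A has taken up 0.06 e of charge at the transition state.

And what does it cost to bend each partner into shape? Energies now enter, and the setting, unless another is named: electronic energy, ωB97M-V/def2-TZVP//B3LYP-D3(BJ)/def2-SVP, the gas phase, with a barrier measured from the complex of the two partners. For the bending itself, the electronic distortion energy of partner A at B3LYP-D3(BJ)/def2-SVP in the gas phase, 11.1 kcal/mol, is larger than that of partner B, 3.6 kcal/mol. The counterpart is an electronic interaction energy of -14.8 kcal/mol between the two distorted partners at the transition state at B3LYP-D3(BJ)/def2-SVP in the gas phase.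

How high is the climb? The calculation gives a barrier that comes to 9.1 kcal/mol above the complex of the two partners, in electronic energy at ωB97M-V/def2-TZVP//B3LYP-D3(BJ)/def2-SVP in the gas phase.

Where does the step end? It ends with a reaction energy of -43.2 kcal/mol between the minima at the two ends of the path, in electronic energy at ωB97M-V/def2-TZVP//B3LYP-D3(BJ)/def2-SVP in the gas phase.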